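`Cl[C:8]#[N+:9][O-:2].O=C1CCC[CH:7]=[C:6]1F`

In this family of ring closures one position varies, the group on C6, and four groups are tried there: fluoro, chloro, methyl and methoxy. All four members share the partner `[O-][N+]#CCl`. Each brings its own six-membered ring ketone: `O=C1CCCC=C1F`, `O=C1CCCC=C1Cl`, `CC1=CCCCC1=O` and `COC1=CCCCC1=O`. The fluoro member may stand for the whole family as a drawn change: `Cl[C:8]#[N+:9][O-:2].O=C1CCC[CH:7]=[C:6]1F>>O=C1CCC[C@H:7]2[O:2][N:9]=[C:8](Cl)[C@@:6]12F`.

What the members share can be read from that drawing. Two bonds form, C8-C6 and O2-C7, and the reacting atoms C8, N9, O2, C7 and C6 make up a ring of five atoms at the transition state. C6-C7 drops to a single bond, and the triple bond C8-N9 of the partner is drawn double in the product. Nothing is drawn as breaking outright.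

What differs sits directly on a reacting atom. In every member C6 is the alkene carbon bonded to the carbonyl carbon, and it takes up the new bond to C8, while C7 carries a hydrogen. As drawn, the members fall into three groups by the atom attached to C6: a halogen in fluoro and chloro, a carbon in methyl, an oxygen in methoxy. The size of the new ring stays the same throughout. Two questions are open. How high is the barrier for each group, and which other quantity moves from member to member along with it?

For the energies below, unless something else is named, an energy here is an electronic energy at ωB97M-V/def2-TZVP on geometries from B3LYP-D3(BJ)/def2-SVP in the gas phase, and a barrier is counted from the separated molecules. The two halogen groups come first: the barrier in electronic energy above the separated molecules at ωB97M-V/def2-TZVP//B3LYP-D3(BJ)/def2-SVP in the gas phase for the fluoro member, 8.7 kcal/mol, and that for the chloro member, 7.8 kcal/mol, are about the same. Turning to the other two groups, the barrier in electronic energy above the separated molecules at ωB97M-V/def2-TZVP//B3LYP-D3(BJ)/def2-SVP in the gas phase for the methyl member, 7.5 kcal/mol, is lower than that for the methoxy member, 9.7 kcal/mol. Over all four, the calculation arrives at a range of 2.2 kcal/mol between the lowest and the highest value of the barrier in electronic energy above the separated molecules at ωB97M-V/def2-TZVP//B3LYP-D3(BJ)/def2-SVP in the gas phase in the series.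

How far have the new bonds come at the saddle point? For the quantities that come next, by bond order is meant the Wiberg bond order in the IAO basis, by charge the IAO charge, at B3LYP-D3(BJ)/def2-SVP. In the calculation, the transition state is early in all four members. On average the two forming bonds stand at 25% of their change in bond order at the transition state of the fluoro member, and on average the two forming bonds stand at 26% of their change in bond order at the transition state of the chloro member. On average the two forming bonds stand at 23% of their change in bond order at the transition state of the methyl member, and on average the two forming bonds stand at 26% of their change in bond order at the transition state of the methoxy member. Which of the two new bonds has come further in the chloro and methoxy members? Here at the transition state of the chloro member, O2-C7 and C8-C6 are about equally far along, and O2-C7 and C8-C6 are about equally far along at the transition state of the methoxy member.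

And the distance across the forming bond at the substituted carbon? The optimised structures show a C8-C6 distance of 2.27 Å at the transition state of the fluoro member and a C8-C6 distance of 2.28 Å at the transition state of the chloro member. The other two members have a C8-C6 distance of 2.31 Å at the transition state of the methyl member and a C8-C6 distance of 2.28 Å at the transition state of the methoxy member.

C6 carries the varied group, and its charge is the next quantity to look at. In rising order of the charge on C6 at the transition state: the chloro member, -0.09 e; the methyl member, -0.06 e; the methoxy member, 0.13 e; the fluoro member, 0.21 e. Does the charge on C6 go along with the barrier?

Among the four members, in every pair that differs in both, the lower barrier in electronic energy above the separated molecules at ωB97M-V/def2-TZVP//B3LYP-D3(BJ)/def2-SVP in the gas phase goes with the more negative charge on C6 at the transition state.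

Next comes the other carbon of the drawn double bond. The calculation has C7 with a charge of -0.10 e at the transition state of the fluoro member and C7 with a charge of -0.06 e at the transition state of the chloro member. Alongside these stand C7 with a charge of -0.07 e at the transition state of the methyl member and C7 with a charge of -0.12 e at the transition state of the methoxy member. Does the charge on C7 go along with the barrier?

Among the four members, in every pair that differs in both, the lower barrier in electronic energy above the separated molecules at ωB97M-V/def2-TZVP//B3LYP-D3(BJ)/def2-SVP in the gas phase goes with the less negative charge on C7 at the transition state.

The remaining quantity compares the two sides of the reaction. The ring closure carries a reaction energy of -55.0 kcal/mol in electronic energy between the separate, relaxed molecules of the two sides at ωB97M-V/def2-TZVP//B3LYP-D3(BJ)/def2-SVP in the gas phase for the fluoro member. Beside it stands a reaction energy of -54.0 kcal/mol in electronic energy between the separate, relaxed molecules of the two sides at ωB97M-V/def2-TZVP//B3LYP-D3(BJ)/def2-SVP in the gas phase for the chloro member. The calculation then has a reaction energy of -56.2 kcal/mol in electronic energy between the separate, relaxed molecules of the two sides at ωB97M-V/def2-TZVP//B3LYP-D3(BJ)/def2-SVP in the gas phase for the methyl member. Next to that comes a reaction energy of -52.8 kcal/mol in electronic energy between the separate, relaxed molecules of the two sides at ωB97M-V/def2-TZVP//B3LYP-D3(BJ)/def2-SVP in the gas phase for the methoxy member. Does the reaction energy go along with the barrier?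

Among the four members, in every pair that differs in both, the lower barrier in electronic energy above the separated molecules at ωB97M-V/def2-TZVP//B3LYP-D3(BJ)/def2-SVP in the gas phase goes with the lower reaction energy between the separate, relaxed molecules of the two sides.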